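Good morning, everyone; get the two structures in front of you and read them with me. On your left is the sulfine `CC(C)/[CH:1]=[S+:9]/[O-:6]`. C1 carries a hydrogen and an isopropyl group and is double-bonded to S9. S9 carries a formal plus charge and is bonded to O6, which carries a formal minus charge. So you have a chain of three atoms, C1, S9 and O6, with the sulfur in the middle. The partner is `CS[C:7](C)=[CH2:8]`. Here C7 bears a methyl group and a methylthio group, and C8 is a methylene end with two hydrogens. Both substituents of that double bond sit on C7.

Now put both partners next to what comes out: `CC(C)/[CH:1]=[S+:9]/[O-:6].CS[C:7](C)=[CH2:8]>>CS[C@:7]1(C)[O:6][S:9][C@H:1](C(C)C)[CH2:8]1`. As drawn, from left to right, this step is a 1,3-dipolar cycloaddition of a sulfine (a thiocarbonyl oxide) to an alkene. This sulfine has two forms, and this step starts from the one with the larger group on carbon across from the oxygen; its barrier and reaction energy count from that form alone.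

Read the right-hand side of that arrow with care. C1 is joined to C8 and O6 is joined to C7, so a five-membered ring closes, running C1, S9, O6, C7, C8 and back to C1. Two bonds form: C1-C8 and O6-C7. C1-S9 drops to a single bond, and so does C8-C7. The formal charges on S9 and O6 are gone from the drawn product. C7 now bears the methyl group, the methylthio group, O6 and C8, and the isopropyl group is still on C1. The transition state is exo, with methyl as the reference group on the alkene, and there the reacting atoms form a ring of five atoms. The path has a single stage.

Two conventions, and then we walk the path. Here the level is B3LYP-D3(BJ)/def2-SVP in the gas phase, energies are told in electronic energy and a barrier is measured from the complex of the two partners, save where something else is named. The bond orders are of Wiberg's kind, in the IAO basis.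

Take the pair C1 and C8 and the pair O6 and C7. Once 25% of the stretch of the path in which the bonds change lies behind, the electronic energy at B3LYP-D3(BJ)/def2-SVP in the gas phase has come to 10.1 kcal/mol above the complex of the two partners; C1-C8 measures 2.25 Å (bond order 0.28), O6-C7 measures 2.71 Å (0.10).

Where does the transition state lie? The transition state is reached at 35% of the stretch of the path in which the bonds change.

How high is it? The calculation gives a barrier that comes to 11.3 kcal/mol in electronic energy above the complex of the two partners at B3LYP-D3(BJ)/def2-SVP in the gas phase. Right beside it stands a barrier that comes to 17.5 kcal/mol in electronic energy above the complex of the two partners at ωB97M-V/def2-TZVP//B3LYP-D3(BJ)/def2-SVP in the gas phase.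

And C1-C8 and O6-C7: do they change together or one after the other? Along the path O6-C7 lags behind C1-C8.

Now turn to the same two pairs of atoms again, C1 with C8 and O6 with C7. Once 74% of the stretch of the path in which the bonds change lies behind, the electronic energy at B3LYP-D3(BJ)/def2-SVP in the gas phase has come to 4.4 kcal/mol below the complex of the two partners; C1-C8 measures 1.59 Å (bond order 0.93), O6-C7 measures 2.08 Å (0.50). At 74% of that stretch the path is not yet at its end: the energy there lies 30.6 kcal/mol above the minimum at the product end of the path. The step has a reaction energy that comes to -35.0 kcal/mol in electronic energy between the minima at the two ends of the path at B3LYP-D3(BJ)/def2-SVP in the gas phase. Oxidised sulfur needs a larger basis than def2-SVP. For steps of this kind the more reliable ωB97M-V/def2-TZVP puts the reaction energy about 4 kcal/mol higher than B3LYP-D3(BJ)/def2-SVP does, which would make it about -31 kcal/mol for this step.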